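The bonds we have to make and break all stand in `[H]/N=[CH:4]\C.[H]/N=[C:2](/C)[N:7](N)N>>[H]/N=[C:2](C)\[C:4](C)=N\[H].N[NH:7]N`. Let us read them off: C2-C4 forms and N7-H4 forms, while C4-H4 breaks and N7-C2 breaks.

Take the two partners in turn. In `[H]/N=[CH:4]\C`, C4 carries a methyl group, a double bond to nitrogen and H4. In `[H]/N=[C:2](/C)[N:7](N)N`, C2 carries a methyl group, a double bond to nitrogen and N7, and N7 in turn carries two further nitrogens. On the product side, C2 and C4 are joined, each still with its methyl group and its double bond to nitrogen. N7 now sits in the middle of a chain of three nitrogens and carries the former H4. So H4 passes from carbon to nitrogen, and C4 takes the place of N7 on C2.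

The saddle point and the minima on both sides were optimised at B3LYP-D3(BJ)/def2-SVP. At the saddle point, C2, C4, H4 and N7 form a ring of four atoms. Every other level we are about to name is a single point on those geometries.

That leaves us with open questions. How high does this saddle point stand above the two separated molecules? How far does that number differ from one level to the next? And what does the reaction energy come to at each level?

We need a convention on the board. Barriers are counted from the separated molecules; unless something else is named they are given in electronic energy, in the gas phase, at B3LYP-D3(BJ)/def2-SVP. At the geometry's own level, the calculation gives a barrier in electronic energy above the separated molecules at B3LYP-D3(BJ)/def2-SVP in the gas phase that comes to 65.8 kcal/mol. Now we hold the geometries in place and change the level. Staying with the same basis set, on those geometries we note a barrier in electronic energy above the separated molecules at B3LYP/def2-SVP//B3LYP-D3(BJ)/def2-SVP in the gas phase that comes to 72.8 kcal/mol. Moving to the next name on our list, we write down a barrier in electronic energy above the separated molecules at M06-2X/def2-TZVP//B3LYP-D3(BJ)/def2-SVP in the gas phase that comes to 71.1 kcal/mol. The last name on the list yields a barrier in electronic energy above the separated molecules at ωB97M-V/def2-TZVP//B3LYP-D3(BJ)/def2-SVP in the gas phase that comes to 70.1 kcal/mol.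

Now the two sides of the reaction, in the same order. We begin with a reaction energy in electronic energy between the separate, relaxed molecules of the two sides at B3LYP-D3(BJ)/def2-SVP in the gas phase that comes to 5.9 kcal/mol. Beside it we write a reaction energy in electronic energy between the separate, relaxed molecules of the two sides at B3LYP/def2-SVP//B3LYP-D3(BJ)/def2-SVP in the gas phase that comes to 6.1 kcal/mol. The next line on the board carries a reaction energy in electronic energy between the separate, relaxed molecules of the two sides at M06-2X/def2-TZVP//B3LYP-D3(BJ)/def2-SVP in the gas phase that comes to 3.1 kcal/mol. The list closes with a reaction energy in electronic energy between the separate, relaxed molecules of the two sides at ωB97M-V/def2-TZVP//B3LYP-D3(BJ)/def2-SVP in the gas phase that comes to 2.5 kcal/mol.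

Let us return to the barrier and set each level against the geometry's own, keeping the same order. In electronic energy in the gas phase, the change from B3LYP-D3(BJ)/def2-SVP to B3LYP/def2-SVP//B3LYP-D3(BJ)/def2-SVP raises the barrier, counted from the separated molecules, by 7.0 kcal/mol. For the next level, in electronic energy in the gas phase, the change from B3LYP-D3(BJ)/def2-SVP to M06-2X/def2-TZVP//B3LYP-D3(BJ)/def2-SVP raises the barrier, counted from the separated molecules, by 5.4 kcal/mol. For the last one, in electronic energy in the gas phase, the change from B3LYP-D3(BJ)/def2-SVP to ωB97M-V/def2-TZVP//B3LYP-D3(BJ)/def2-SVP raises the barrier, counted from the separated molecules, by 4.3 kcal/mol.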